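`C[C:8](=O)[O:1]/[CH:5]=[C:9](/CC#N)[C:6](C)=[O:4]>>C[C:8](=O)[O:4]/[C:6](C)=[C:9](/CC#N)[CH:5]=[O:1]`

`COC(OC)/[C:9](=[CH:5]/[O:1][C:8](C)=O)[C:6](C)=[O:4]>>COC(OC)/[C:9]([CH:5]=[O:1])=[C:6](\C)[O:4][C:8](C)=O`

One class holds both reactions shown: taken from left to right as drawn, either one is a 1,5-shift of an acyl group between the two oxygens of an enol ester of a 1,3-dicarbonyl compound.

The cyanomethyl member and the dimethoxymethyl member share one frame: the three-carbon chain C5, C9, C6, with O1 on C5, O4 on C6, a methyl group on C6, and an acetyl group whose carbonyl carbon is C8. On the left-hand side of each reaction stands an enol ester in which the acetyl group sits on O1 of the enol carbon C5, and C6 is a ketone carbon. On the right-hand side stands an enol ester in which the acetyl group sits on O4 of the enol carbon C6, and C5 is an aldehyde carbon. The right-hand side has O4-C8 as a new bond; O1-C8 breaks. C5-O1 rises to a double bond and C6-C9 rises to a double bond, while O4-C6 drops to a single bond and C9-C5 drops to a single bond. The one group that is changed is a cyanomethyl group in the cyanomethyl member and a dimethoxymethyl group in the dimethoxymethyl member. On each side it sits directly on C9, an atom whose bonds change. C9, the middle carbon of the chain, is double-bonded to C5 on the left-hand side and to C6 on the right-hand side. O1 and O4 each lie two bonds from C9.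

What is compared throughout is the electronic reaction energy at B3LYP-D3(BJ)/def2-SVP; one definition serves both members: right-hand side less left-hand side, taken between the reactant and the product, each at its lowest located minimum; which member has the lower, that is the more negative, reaction energy is said only for differences above 1.0 kcal/mol; structures are not part of the comparison: reactants and products are the gas-phase ones in both media.

The cyanomethyl member's reaction energy in the gas phase amounts to 3.8 kcal/mol, the dimethoxymethyl member's to 2.3 kcal/mol, so that the dimethoxymethyl member lies 1.5 kcal/mol lower.

Taken in a conductor-like polarizable continuum model of acetonitrile, the reaction energy is 3.6 kcal/mol in the cyanomethyl member's case and 4.5 kcal/mol in the dimethoxymethyl member's; the two differ by 0.9 kcal/mol: too close to call.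

The dimethoxymethyl member's reaction energy less the cyanomethyl member's equals the energy of an exchange on paper, in which the dimethoxymethyl member's reaction runs forwards and the cyanomethyl member's backwards.

Between the gas phase and the conductor-like model of acetonitrile the shifts in reaction energy are -0.2 kcal/mol for the cyanomethyl member, +2.2 kcal/mol for the dimethoxymethyl member; that takes the difference from -1.5 kcal/mol to +0.9 kcal/mol: a change of 2.4 kcal/mol.

The count for this class covers 292 pairs built from 222 reactions: a reaction energy shifts by 0.2 kcal/mol in the median, a difference by 0.3 kcal/mol (sizes only); eight in ten differences change by 0.9 kcal/mol at most; of 76 pairs with a lower member in the gas phase, that member is still the lower in the conductor-like model of acetonitrile in 55, the other one in none, and the call is too close in 21; that count includes this pair.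

Looking ahead to the next pair of this class, carry the difference in the gas phase over unchanged; eight times out of ten the difference in the conductor-like model of acetonitrile lies within 0.9 kcal/mol of that; the ranking is kept in 55 of 76 ranked pairs; single reaction energies are shifted no more than differences in this class: 0.2 kcal/mol against 0.3 kcal/mol in the median; what is measured is the change of medium, not the error of the continuum model.

In this pair the difference changes by 2.4 kcal/mol, outside the rule's 0.9 kcal/mol; and a ranking is possible in the gas phase (the dimethoxymethyl member lower) but not in the conductor-like model of acetonitrile.

How often such an estimate holds was counted on some computed cases of the class; for further cases it may hold less often.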